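Which bonds are new and which are gone in the step `[N-:8]=[N+:6]=[O:9].c1ccc(CC[C:5]#[CH:2])cc1>>c1ccc(CC[c:5]2[n:8][n:6][o:9][cH:2]2)cc1`, and what sits at its reacting atoms? C2 is the terminal carbon of the triple bond and carries one hydrogen; C5, the inner alkyne carbon, carries a two-carbon chain that ends in a phenyl group. O9 and N8 are the two ends of a three-atom chain with N6 in the middle; as drawn, N6 bears a formal positive charge and N8 a formal negative one. The step drawn here, read from left to right, is a 1,3-dipolar cycloaddition of nitrous oxide to an alkyne. The left side holds two molecules: nitrous oxide, `[N-:8]=[N+:6]=[O:9]`, and the terminal alkyne `[CH:2]#[C:5]CCc1ccccc1`. The right side holds one molecule, `c1ccc(CC[c:5]2[cH:2][o:9][n:6][n:8]2)cc1`, in which a ring of five atoms runs C5, N8, N6, O9, C2. Two bonds form, O9-C2 and N8-C5, and they tie each end of the nitrous oxide chain to one alkyne carbon. No drawn bond breaks outright. O9-N6 drops to a single bond. C2-C5, a triple bond on the left, is a ring bond on the right. The product is drawn with no formal charges. The two reaction energies told here are taken between the separate, relaxed molecules of the two sides, as the product side's energy less the reactant side's; energies, geometries and harmonic frequencies alike come from B3LYP-D3(BJ)/def2-SVP, gas phase; the class is one in which two molecules become one; each species counts as an ideal gas at 1 atm, 298.15 K. For this step the calculation gives a reaction energy of -46.0 kcal/mol in electronic energy and of -31.3 kcal/mol in free energy: its correction is +14.7 kcal/mol. Two molecules end as one, so free motion has turned into vibration: the entropy term alone comes to +12.2 kcal/mol; the remaining +2.5 kcal/mol of the correction comes from zero-point energy and thermal enthalpy. For the 22,021 computed steps of whatever class in which two molecules become one, the largest with 28 non-hydrogen atoms, the corrections have their median at +18.1 kcal/mol; +16.1 kcal/mol to +19.7 kcal/mol holds four in five; so a step of no known class is estimated by its electronic reaction energy plus 18.1 kcal/mol, with 2.0 kcal/mol as the margin. That count is mostly of cycloadditions, though, and a whole class of any kind can lie outside its margin, often at about 15 kcal/mol. Counting this class alone, 56 steps give a median correction of +15.6 kcal/mol, four in five between +14.5 kcal/mol and +16.6 kcal/mol; the step told here stands inside that range. Knowing the class sharpens the estimate: add 15.6 kcal/mol to the electronic reaction energy of a further step to reach the one in free energy, margin 1.1 kcal/mol (how far that range reaches from its median); both margins are on the correction between the two kinds of energy, neither on the level's own error. The coarser rule, worked on this step, gives -27.9 kcal/mol where the calculation has -31.3 kcal/mol: 3.4 kcal/mol apart, outside the coarser rule's margin of 2.0 kcal/mol. By the class's rule the estimate is -46.0 kcal/mol plus 15.6 kcal/mol, or -30.4 kcal/mol: a gap of 0.9 kcal/mol to the computed -31.3 kcal/mol, inside that rule's margin of 1.1 kcal/mol; on this step the class's rule is the closer of the two.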